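The pentafluorophenyl member: `[CH2:1]=[CH2:5].Fc1c(F)c(F)c([C:6](=[O:7])[O:9][OH:8])c(F)c1F>>[CH2:1]1[CH2:5][O:8]1.Fc1c(F)c(F)c([C:6]([OH:7])=[O:9])c(F)c1F`

The cyclopentyl member: `[CH2:1]=[CH2:5].C1CCC([C:6](=[O:7])[O:9][OH:8])C1>>[CH2:1]1[CH2:5][O:8]1.C1CCC([C:6]([OH:7])=[O:9])C1`

As drawn, from left to right, either reaction is an epoxidation of an alkene by a peracid (the Prilezhaev reaction).

Both reactions start from the same alkene, ethene, whose two methylene carbons C1 and C5 share a double bond. Both peracids also have the same working end. The carbonyl carbon C6 holds the carbonyl oxygen O7 and the peroxy oxygen O9, and O9 is bonded to O8, which carries the hydrogen H8. The bench chemist's reading of the drawing is the same for the pentafluorophenyl member and the cyclopentyl member: O8 is the oxygen that goes onto the alkene. C1-O8 and C5-O8 form, while O8-O9 and O8-H8 break. H8-O7 forms in the same step. C1-C5 drops to a single bond, O9-C6 rises to a double bond, and C6-O7 drops to a single bond.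

The one group that is changed is the group on C6. In the pentafluorophenyl member it is a benzene ring carrying five fluorines; in the cyclopentyl member it is a saturated ring of five carbons. Either way, a ring carbon is bonded directly to C6. C6 makes and breaks no bond as drawn, and it stands next to O7 and O9, which do. The products are the epoxide oxirane, whose ring holds C1, C5 and O8, and a carboxylic acid: pentafluorobenzoic acid in the pentafluorophenyl member, cyclopentanecarboxylic acid in the cyclopentyl member. In each acid, O9 is the carbonyl oxygen and O7 carries the former H8.

Both members' barriers are counted from the separated molecules; the numbers compared are electronic energies at B3LYP-D3(BJ)/def2-SVP; the geometries come from the gas phase for both media; at 1.0 kcal/mol or less a gap counts as too close to call. In the gas phase, the pentafluorophenyl member has a barrier of 12.9 kcal/mol and the cyclopentyl member one of 16.0 kcal/mol; the gap is 3.1 kcal/mol, and the lower barrier is the pentafluorophenyl member's. The pentafluorophenyl member's barrier stands at 11.6 kcal/mol and the cyclopentyl member's at 14.7 kcal/mol in a conductor-like polarizable continuum model of toluene; the gap is 3.1 kcal/mol, and the lower barrier is the pentafluorophenyl member's. The pentafluorophenyl member's barrier moves by -1.3 kcal/mol from the gas phase to the conductor-like model of toluene, the cyclopentyl member's by -1.3 kcal/mol: taken as the cyclopentyl member's barrier less the pentafluorophenyl member's, the gap is +3.1 kcal/mol before the change and after, no move to the tenth. Over 549 counted pairs, made of 402 reactions of this class, a single barrier moves by a median of 0.8 kcal/mol, the gap of a pair by a median of 0.3 kcal/mol, signs left aside; eight of ten gaps keep within 0.7 kcal/mol; the order that is called in the gas phase, in 388 pairs, stands in the conductor-like model of toluene in 357, is turned round in none and is too close to call in 31; this pair is among those counted. If a further pair of this class is in question, carry the gap over from the gas phase to the conductor-like model of toluene unchanged and allow 0.7 kcal/mol, which covers eight cases of ten; a single barrier is another matter: its median move, 0.8 kcal/mol, is at least twice the gap's, 0.3 kcal/mol; what is counted is how the change of medium carries through a pair, not the error of the continuum model. Here the gap moves by 0.0 kcal/mol and so lies within the 0.7 kcal/mol that eight of ten keep; the pair's order holds: the pentafluorophenyl member has the lower barrier in the gas phase and in the conductor-like model of toluene.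

How often such an estimate holds was counted on some computed cases of the class; for further cases it may hold less often.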